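In `C[C:3](=[CH2:7])/[CH:6]=[CH:9]/Cl.O=[N+]([O-])[C:2]#[C:8]C(F)(F)F>>C[C:3]1=[CH:6][C@@H:9](Cl)[C:8](C(F)(F)F)=[C:2]([N+](=O)[O-])[CH2:7]1`, which ring of atoms carries the bond changes, and how is the barrier of this step corrected?

The step drawn here, read from left to right, is a Diels-Alder reaction with an alkyne as the dienophile.

The ring of reacting atoms at the saddle point has six members: C7, C3, C6, C9, C8 and C2. Four of them belong to the diene `[CH2:7]=[C:3](C)/[CH:6]=[CH:9]/Cl`. C7 is its methylene end, double-bonded to C3, and C3 carries a methyl group and is joined by a single bond to C6. C6 is double-bonded to C9, the other end of the diene, which carries one chlorine atom and one hydrogen. The remaining two belong to the dienophile `O=[N+]([O-])[C:2]#[C:8]C(F)(F)F`, whose carbons C2 and C8 share a triple bond; C2 carries a nitro group and C8 carries a trifluoromethyl group.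

Two bonds form, C7-C2 and C9-C8, each joining an end of the diene to a carbon of the triple bond. C7-C3 drops to a single bond, C6-C9 drops to a single bond, C3-C6 rises to a double bond, and C2-C8 drops to a double bond. The product `C[C:3]1=[CH:6][C@@H:9](Cl)[C:8](C(F)(F)F)=[C:2]([N+](=O)[O-])[CH2:7]1` is new in its six-membered carbon ring, in which C9 is a stereocentre bearing the chlorine, C7 is a methylene group, and C2 and C8 bear the nitro and trifluoromethyl groups on their double bond.

One level throughout, B3LYP-D3(BJ)/def2-SVP, gas phase, geometries and harmonic frequencies included; in this class two molecules meet at the saddle point; each barrier is taken from the separated molecules. To the electronic barrier is added the change in zero-point energy, the energy that a molecule's vibrations keep even at absolute zero. With zero-point energy the barrier of this step reads 4.7 kcal/mol, in electronic energy 4.2 kcal/mol: they differ by the correction, +0.5 kcal/mol. A median correction of +1.1 kcal/mol comes from 377 counted steps of the class; the range +0.8 kcal/mol to +1.5 kcal/mol covers four of five; the step told here lies under that range. Adding 1.1 kcal/mol to the electronic barrier of each of these steps gave the one with zero-point energy to within 0.4 kcal/mol in at least four cases in five: the margin to keep. This step's own sum, 5.3 kcal/mol, misses the computed 4.7 kcal/mol by 0.6 kcal/mol: outside the margin.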